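Student: How high is the barrier when a methoxy carbon-oxygen bond adds across an imine double bond in a single step, and what does the transition state look like?

Let us begin with what the forecaster could see. It had the two drawn molecules, the drawn product, the list of bonds that change, and the name of the method and the medium. It had no energy, no distance and no bond order from the calculation. The whole reaction reads `N[O:3][CH3:5].C[C:6](C)=[NH:2]>>C[C:6](C)([NH:2][CH3:5])[O:3]N`, and partner A is `[CH3:5][O:3]N`, which bears O3 and C5, and partner B is `C[C:6](C)=[NH:2]`, which bears N2 and C6.

From the drawings alone the bookkeeping is plain. C5-O3 breaks. C5-N2 forms, which puts the methyl group on the imine nitrogen. O3-C6 forms, which puts the oxygen on the imine carbon. C6-N2 drops to a single bond. The reacting atoms C5, O3, C6 and N2 form a ring of four atoms at the transition state.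

Now the forecast. The forecaster reasoned that the methyl group would have to slide from oxygen to nitrogen through a front-side geometry. A methyl carbon was thought to prefer an open back-side approach. The forecaster argued that a four-centre exchange between a sigma bond and a pi bond should be electronically disfavoured. The forecaster concluded that both points should push the barrier beyond what a thermal step would show. For the geometry, the forecaster pictured the migrating methyl roughly midway between the two heteroatoms, with both of its partial bonds expected to be stretched. On the placement of the saddle point, the forecaster reasoned that the bonds traded in and the bonds obtained should nearly balance in energy. The forecaster inferred that the transition state should therefore be central.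

Then comes the calculation, starting with the geometry around the methyl carbon. The optimised saddle point has a C5-N2 distance of 2.13 Å at the transition state, against a C5-N2 distance of 1.46 Å at the product end of the path. On this forming bond, the blind forecast of 2.05 Å for C5-N2 at the transition state is 0.08 Å shorter than the calculated value and counts as a hit. The bond that the methyl group leaves starts from a C5-O3 distance of 1.42 Å at the reactant end of the path and shows a C5-O3 distance of 2.06 Å at the transition state. The forecast of 1.95 Å for C5-O3 is 0.11 Å shorter than the calculated value and counts as a hit. The fourth side of the ring is the oxygen's new link to the imine carbon, and there O3-C6 at the transition state, 1.91 Å, is shorter than C5-O3, 2.06 Å. The vibration that carries the system over the saddle point is a single imaginary frequency of 553i cm-1.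

For the energies a convention is needed: unless something else is named, an energy here is an electronic energy at ωB97M-V/def2-TZVP on geometries from B3LYP-D3(BJ)/def2-SVP in the gas phase, and a barrier is counted from the separated molecules. At the geometry level the cost can be split between the two molecules, and the electronic distortion energy of partner A at B3LYP-D3(BJ)/def2-SVP in the gas phase, 68.9 kcal/mol, is larger than that of partner B, 6.2 kcal/mol. Set against these costs is an electronic interaction energy of -10.3 kcal/mol between the two distorted partners at the transition state at B3LYP-D3(BJ)/def2-SVP in the gas phase. For the climb itself, the barrier in electronic energy above the separated molecules in the gas phase, always with the saddle point and the minima on both sides as optimised at B3LYP-D3(BJ)/def2-SVP, comes to 64.7 kcal/mol at B3LYP-D3(BJ)/def2-SVP, 76.4 kcal/mol at M06-2X/def2-TZVP and 73.2 kcal/mol at ωB97M-V/def2-TZVP. As to the height, the blind forecast of 52.0 kcal/mol for the barrier in electronic energy above the separated molecules at ωB97M-V/def2-TZVP//B3LYP-D3(BJ)/def2-SVP in the gas phase lies 21.2 kcal/mol under the calculated value.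

What remains is how far the bonds have come at the top. A word on terms: by bond order is meant the Wiberg bond order in the IAO basis, by charge the IAO charge, at B3LYP-D3(BJ)/def2-SVP. For the methyl group's new bond, C5-N2 has covered 43% of the way to its product bond order at the transition state, and for the oxygen's new bond, O3-C6 has covered 42% of the way to its product bond order. In the bond that is given up, C5-O3 has covered 57% of the way to its product bond order. Across the ring, on average the three forming and breaking bonds stand at 47% of their change in bond order. Regarding the placement of the saddle point along the path, the blind forecast that the transition state would be central holds: this is a central transition state.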